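`CCC(=O)c1cccc[c:1]1[N+:5]#[C-:2]`

The bonds to look for are C1-C2 and C1-N5, and the reaction as drawn is `CCC(=O)c1cccc[c:1]1[N+:5]#[C-:2]>>CCC(=O)c1cccc[c:1]1[C:2]#[N:5]`. As drawn, from left to right, this step is a rearrangement of an isocyanide to a nitrile. C1-C2 forms and C1-N5 breaks. The reactant is an aromatic ketone: a benzene ring carrying a propanoyl group on one carbon and, on the neighbouring ring carbon C1, an isocyano group. That group is bound to the ring through its nitrogen, N5, which is joined by a triple bond to the terminal carbon C2. The drawing puts a formal positive charge on N5 and a formal negative charge on C2, and C2 has no other neighbour. The product is an aromatic ketone as well, its ring bearing a cyano group on C1 beside the propanoyl group. That cyano group is bound to the ring through its carbon, C2, and its nitrogen N5 is terminal, with a triple bond to C2 and no other neighbour. Neither C2 nor N5 bears a formal charge in the product. Reaction energies are differences between the reactant and the product, each at its lowest located minimum; the energies are electronic, in the gas phase; both levels are run on one set of geometries, from B3LYP-D3(BJ)/def2-SVP. This step's reaction energy is -19.3 kcal/mol at B3LYP-D3(BJ)/def2-SVP and -20.0 kcal/mol at ωB97M-V/def2-TZVP: a shift of -0.7 kcal/mol. Within the class, over 192 counted steps, the shift has its median at -0.5 kcal/mol; -0.6 kcal/mol to -0.3 kcal/mol holds eight of ten; this step, one of those counted, lies under that span. With a further step of this class in hand, take 0.5 kcal/mol off its reaction energy at B3LYP-D3(BJ)/def2-SVP to estimate the one at ωB97M-V/def2-TZVP; 0.2 kcal/mol is the margin (how far that span reaches from its median); that margin is on the change of level alone. For this step the rule yields -19.3 kcal/mol less 0.5 kcal/mol, that is -19.8 kcal/mol, against -20.0 kcal/mol at ωB97M-V/def2-TZVP, 0.2 kcal/mol away, inside the margin; since the margin is the span's longer side, a step beyond the end nearer the median can still lie inside it.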